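Groups at the reacting atoms, read off `COC(=O)C[c:6]1[n:10][n:11][cH:2][n:4][n:9]1.CO[C:5]#[CH:1]>>COC(=O)C[C@@:6]12[N:10]=[N:11][C@@H:2]([N:4]=[N:9]1)[CH:1]=[C:5]2OC`: C6 carries a methylene leading to a methyl ester, C2 carries a hydrogen, C5 carries a methoxy group and C1 carries a hydrogen. As drawn, from left to right, this step is a Diels-Alder reaction of an azine with an alkyne. The azine is `COC(=O)C[c:6]1[n:10][n:11][cH:2][n:4][n:9]1`, a six-membered ring of two carbons and four nitrogens, running C6, N10, N11, C2, N4, N9 and back to C6. The alkyne is `[CH:1]#[C:5]OC`, with its triple bond between C5 and C1. Two bonds form: C6-C5 and C2-C1. The ring carbon with the ester side chain joins the methoxy-bearing alkyne carbon, and the ring carbon with the hydrogen joins the alkyne carbon with the hydrogen. C6-N9, C6-N10, N4-C2 and N11-C2 each drop to a single bond. N9-N4 and N10-N11 each rise to a double bond. C5-C1 drops from a triple to a double bond. C6 now has four neighbours: the methylene, N9, N10 and C5. C2 has four as well: its hydrogen, N4, N11 and C1. The product, `COC(=O)C[C@:6]12[N:10]=[N:11][C@H:2]([CH:1]=[C:5]1OC)[N:4]=[N:9]2`, is bicyclic, with C6 and C2 as bridgeheads and N10-N11, N9-N4 and C5-C1 as its three bridges of two atoms each. No structure was relaxed in a solvent model: each such model acts on the gas-phase geometries as they are; a barrier is counted from the separated molecules; all barriers rest on electronic energies from B3LYP-D3(BJ)/def2-SVP. The barrier of this step is 10.1 kcal/mol in a conductor-like polarizable continuum model of acetonitrile, 11.2 kcal/mol in the SMD (solvation model based on density) continuum model of acetonitrile: a change of +1.1 kcal/mol. Among the steps counted for the class, 57 in all, the median of the shifts is +2.0 kcal/mol, and +1.4 kcal/mol to +2.5 kcal/mol is the span of eight in ten; this step belongs to those counted and lies below that span. When a further step of the class is taken up, to get the barrier in the SMD model of acetonitrile, add 2.0 kcal/mol to the one in the conductor-like model of acetonitrile; the margin on that is 0.6 kcal/mol, the farthest that the span runs from its median; the margin takes up the spread of the shift: how near a continuum model comes to a real solvent is another matter. Carried out on this step, the rule gives 10.1 kcal/mol plus 2.0 kcal/mol, that is 12.1 kcal/mol; in the SMD model of acetonitrile the calculation finds 11.2 kcal/mol; the gap, 0.9 kcal/mol, lies outside the margin; without the 2.0 kcal/mol of the rule the gap is 1.1 kcal/mol. On the same geometries the more reliable ωB97M-V/def2-TZVP puts this step's gas-phase barrier 7.7 kcal/mol higher than B3LYP-D3(BJ)/def2-SVP does.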